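`CCOC(=O)[CH2:9][C:6](C)(C)[S@:7](C)=[O:1]`

Let us start at the board with the groups. C6 is a quaternary carbon: it carries two methyl groups, the sulfur S7 and the neighbouring carbon C9. S7 carries a methyl group and the oxygen O1. C9 holds the ethyl ester group and two hydrogens, one of which is H9. Here is the reaction as we draw it: `CCOC(=O)[CH2:9][C:6](C)(C)[S@:7](C)=[O:1]>>CCOC(=O)[CH:9]=[C:6](C)C.C[S:7][OH:1]`

As drawn, from left to right, this step is a sulfoxide syn elimination.

Reading the two sides, H9-O1 forms, H9-C9 breaks and C6-S7 breaks, all in the same step, while C9-C6 rises to a double bond and S7-O1 drops to a single bond. The sulfur leaves with its methyl group, O1 and H9 as a second molecule.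

The saddle point and the minima on both sides are optimised at B3LYP-D3(BJ)/def2-SVP, and every other level we use is a single point on those geometries. How high is the barrier at that level? What do the other levels give for this saddle point? And how do the two ends of the step come out at each of them?

What follows is electronic energy at B3LYP-D3(BJ)/def2-SVP in the gas phase, with each barrier counted from the reactant at its lowest located minimum, wherever nothing else is named. For this saddle point we write down a 16.3 kcal/mol barrier in electronic energy above the reactant at its lowest located minimum at B3LYP-D3(BJ)/def2-SVP in the gas phase. The first single point keeps the basis set and leaves out the dispersion term, and there the calculation gives a 14.1 kcal/mol barrier in electronic energy above the reactant at its lowest located minimum at B3LYP/def2-SVP//B3LYP-D3(BJ)/def2-SVP in the gas phase. The second single point changes the basis set and brings us to a 21.7 kcal/mol barrier in electronic energy above the reactant at its lowest located minimum at B3LYP-D3(BJ)/def2-TZVP//B3LYP-D3(BJ)/def2-SVP in the gas phase. The third has another functional and another basis set, and on the board it stands as a 22.3 kcal/mol barrier in electronic energy above the reactant at its lowest located minimum at M06-2X/6-31G(d)//B3LYP-D3(BJ)/def2-SVP in the gas phase.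

Now the two ends of the step: `CCOC(=O)CC(C)(C)[S@](C)=O` on one side, `CCOC(=O)C=C(C)C` and `CSO` on the other, each taken as a separate molecule. At the head of this column we write a reaction energy that comes to 9.7 kcal/mol in electronic energy between the separate, relaxed molecules of the two sides at B3LYP-D3(BJ)/def2-SVP in the gas phase. Beneath it goes a reaction energy that comes to -1.6 kcal/mol in electronic energy between the separate, relaxed molecules of the two sides at B3LYP/def2-SVP//B3LYP-D3(BJ)/def2-SVP in the gas phase. The next line holds a reaction energy that comes to 13.0 kcal/mol in electronic energy between the separate, relaxed molecules of the two sides at B3LYP-D3(BJ)/def2-TZVP//B3LYP-D3(BJ)/def2-SVP in the gas phase. The last line holds a reaction energy that comes to 12.0 kcal/mol in electronic energy between the separate, relaxed molecules of the two sides at M06-2X/6-31G(d)//B3LYP-D3(BJ)/def2-SVP in the gas phase.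

We return to the barriers and set each single point against the level of the geometry, in the same order. What does the dispersion term do here? At B3LYP-D3(BJ)/def2-SVP, in electronic energy, the D3(BJ) dispersion term raises the barrier, counted from the reactant at its lowest located minimum, by 2.2 kcal/mol. And the change of basis set? From B3LYP-D3(BJ)/def2-SVP to B3LYP-D3(BJ)/def2-TZVP//B3LYP-D3(BJ)/def2-SVP the barrier, counted from the reactant at its lowest located minimum, rises by 5.4 kcal/mol; both barriers are in electronic energy in the gas phase. For the other functional with its basis set, from B3LYP-D3(BJ)/def2-SVP to M06-2X/6-31G(d)//B3LYP-D3(BJ)/def2-SVP the barrier, counted from the reactant at its lowest located minimum, rises by 6.0 kcal/mol; both barriers are in electronic energy in the gas phase.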